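`Br[c:8]1o[cH:7][cH:2][cH:9]1.FC(F)C[CH:3]=[O:4]`

Start with what sits on the reacting atoms. C8 carries the bromine and the ring oxygen of the five-membered ring, C7 carries a hydrogen and that same oxygen, and C3 is the aldehyde carbon, joined through a methylene group to a difluoromethyl group. Here is the step as drawn: `Br[c:8]1o[cH:7][cH:2][cH:9]1.FC(F)C[CH:3]=[O:4]>>FC(F)C[C@H:3]1[C@@:8]2(Br)O[C@H:7]([CH:2]=[CH:9]2)[O:4]1`. The step drawn here, read from left to right, is a hetero-Diels-Alder reaction of a diene with a heterodienophile.

Which bonds change? C8-C3 forms and C7-O4 forms, so the ring oxygen ends up bridging C8 and C7. C8-C9 drops to a single bond, C2-C7 drops to a single bond, C3-O4 drops to a single bond, and C9-C2 rises to a double bond. At the transition state the reacting atoms form a ring of six atoms, on the exo path.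

What would you expect from the structures alone? The forecaster reasoned that the ring would be a reluctant diene and the aldehyde a reluctant dienophile. It expected the fluorines and the bromine to ease the barrier somewhat.

So how high is the barrier? Fix the convention before any height: unless something else is named, barriers are counted from the separated molecules and given in electronic energy, in the gas phase, at ωB97M-V/def2-TZVP//B3LYP-D3(BJ)/def2-SVP. The calculation arrives at a barrier that comes to 22.6 kcal/mol above the separated molecules, in electronic energy at ωB97M-V/def2-TZVP//B3LYP-D3(BJ)/def2-SVP in the gas phase. The blind forecast of 30.0 kcal/mol for the barrier in electronic energy above the separated molecules at ωB97M-V/def2-TZVP//B3LYP-D3(BJ)/def2-SVP in the gas phase lies 7.4 kcal/mol over the calculated value.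

That is one number for this saddle point, and you can climb a ladder of others. The first rung is a barrier that comes to 24.3 kcal/mol above the separated molecules, in electronic energy with zero-point energy at ωB97M-V/def2-TZVP//B3LYP-D3(BJ)/def2-SVP in the gas phase. The second rung is a barrier that comes to 23.5 kcal/mol above the separated molecules, in enthalpy at ωB97M-V/def2-TZVP//B3LYP-D3(BJ)/def2-SVP in the gas phase. Free energy is the third rung, with a barrier that comes to 37.8 kcal/mol above the separated molecules, in free energy (harmonic, 1 atm) at ωB97M-V/def2-TZVP//B3LYP-D3(BJ)/def2-SVP in the gas phase.

What about soft vibrations? The treatment of low modes after Grimme gives each vibration an entropy between that of a harmonic oscillator and that of a free rotor, the softer the vibration, the closer to the rotor, while zero-point energy and enthalpy stay harmonic. That treatment brings a barrier that comes to 38.4 kcal/mol above the separated molecules, in free energy (low modes after Grimme, 1 atm) at ωB97M-V/def2-TZVP//B3LYP-D3(BJ)/def2-SVP in the gas phase.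

Now the standard state. The harmonic treatment brings a barrier that comes to 36.0 kcal/mol above the separated molecules, in free energy (harmonic, 1 M) at ωB97M-V/def2-TZVP//B3LYP-D3(BJ)/def2-SVP in the gas phase. The low-mode treatment brings a barrier that comes to 36.5 kcal/mol above the separated molecules, in free energy (low modes after Grimme, 1 M) at ωB97M-V/def2-TZVP//B3LYP-D3(BJ)/def2-SVP in the gas phase.

From where do you count? The two partners can also start as a complex. Counted from the complex of the two partners the barrier in electronic energy at B3LYP-D3(BJ)/def2-SVP in the gas phase is 7.0 kcal/mol higher than counted from the separated molecules. The depth of the complex is no sharp number here: in a double-zeta basis close partners borrow each other's basis functions, and that lowers both the complex and the transition state by a few kcal/mol against the separated molecules. Now take the complex as your zero. The climb from there is a barrier that comes to 27.4 kcal/mol above the complex of the two partners, in electronic energy at ωB97M-V/def2-TZVP//B3LYP-D3(BJ)/def2-SVP in the gas phase. The free-energy count from that zero is a barrier that comes to 30.6 kcal/mol above the complex of the two partners, in free energy (low modes after Grimme, 1 atm) at ωB97M-V/def2-TZVP//B3LYP-D3(BJ)/def2-SVP in the gas phase.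

Where does the step lead? The forecaster reasoned that two new sigma bonds would roughly cancel the cost of the carbon-oxygen pi bond, the ring's stabilisation and the bridged bicycle. It expected the product side to lie slightly the lower of the two sides.

The step has a -3.3 kcal/mol reaction energy between the separate, relaxed molecules of the two sides, in electronic energy at ωB97M-V/def2-TZVP//B3LYP-D3(BJ)/def2-SVP in the gas phase. The blind forecast of -3.0 kcal/mol for the reaction energy in electronic energy between the separate, relaxed molecules of the two sides at ωB97M-V/def2-TZVP//B3LYP-D3(BJ)/def2-SVP in the gas phase lies 0.3 kcal/mol over the calculated value and counts as a hit. The path has a 1.5 kcal/mol reaction energy between the minima at the two ends of the path, in electronic energy at ωB97M-V/def2-TZVP//B3LYP-D3(BJ)/def2-SVP in the gas phase. The same path also has an 8.2 kcal/mol reaction energy between the minima at the two ends of the path, in electronic energy at B3LYP-D3(BJ)/def2-SVP in the gas phase.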